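`Fc1ccc([N:8]=[N+:6]=[N-:9])cc1.C[C:5](C)=[CH2:4]`

Note to self, azide plus alkene, keep this one straight. Start with the groups on the reacting atoms. One partner is an azide on a benzene ring with a fluorine para to it: N8 carries the aryl ring directly, N6 stands in the middle of the nitrogen chain with a formal plus charge, and N9 at the open end of the chain has a formal minus charge and no substituent. The other partner is an alkene with two different ends: C4 is a methylene end with two hydrogens, and C5 carries two methyl groups and no hydrogen. The reaction as drawn: `Fc1ccc([N:8]=[N+:6]=[N-:9])cc1.C[C:5](C)=[CH2:4]>>C[C:5]1(C)[N:9]=[N:6][N:8](c2ccc(F)cc2)[CH2:4]1`.

Now read the two sides against each other. N8 ends up bonded to C4, and N9 ends up bonded to C5, so two bonds form, N8-C4 and N9-C5, in the same step. The product holds a ring of five atoms, made up of C5, N9, N6, N8 and C4. In that ring C5 still holds both methyl groups, C4 keeps its two hydrogens, and N8 keeps the aryl ring. N9-N6 is drawn as a double bond on both sides, and the product as drawn bears no formal charges. No hydrogen moves anywhere. At the saddle point the reacting atoms form a ring of five atoms.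

No structure was relaxed in a solvent: each number there rests on single points at the gas-phase geometries and is set against the gas phase; energies are electronic, at B3LYP-D3(BJ)/def2-SVP, the barrier counted from the complex of the two partners; 0.5 kcal/mol or less counts as about the same. The calculation gives this step a barrier of 20.8 kcal/mol in the gas phase. The aryl ring on N8 and the methyl groups on C5 stand outside the bonds that change. Acetonitrile raises the barrier by 0.3 kcal/mol in the conductor-like model and lowers it by 0.7 kcal/mol in SMD: the first counts as about the same as in the gas phase. Toluene raises the barrier by 0.2 kcal/mol in the conductor-like model and lowers it by 1.2 kcal/mol in SMD: the first counts as about the same as in the gas phase. Between the two solvents in the conductor-like model the barrier differs by 0.1 kcal/mol, which counts as about the same. By charge is meant the IAO charge. The labelled atoms are N8 with its aryl ring, N6 in the middle of the chain, N9 at its open end, the methylene carbon C4 and the dimethyl-bearing carbon C5; N8-C4 and N9-C5 form at them, N8-N6 drops to a single bond, and C4-C5 drops to a single bond. At the transition state the labelled atoms bear 0.30 e less charge, signs aside, than at the reactant end of the path. Take 100 steps computed alike whose labelled atoms bear over 0.10 e less charge, signs aside, at the transition state: acetonitrile in the conductor-like model lowers the barrier in 31 of them, leaves it about the same in 36 and raises it in 33; this step is among the 36 with about the same barrier; in SMD acetonitrile lowers this step's barrier.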